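Which groups sit on the reacting atoms of `CC(O)[CH:4]=[CH2:6].C[C:2](=O)[OH:8]>>CC(O)[CH:4]([OH:8])[CH2:6][C:2](C)=O`? The steps classed with this one are steps that start from two molecules, taken from a public data set and computed anew; they share one pattern of bonds with it: a carbon-carbon bond forms, a carbon-oxygen bond forms, a carbon-oxygen bond breaks and a carbon-carbon double bond becomes a single bond. For the class it counts which bonds change and which of them share an atom, nothing else in the molecules; no member has more than 10 non-hydrogen atoms.

What is the alkene partner? It is a four-carbon alcohol. C6 is the methylene end of its double bond. C4, the other end, carries one hydrogen and is joined to a carbon that bears a hydroxy group and a methyl group.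

What is the other molecule? It is acetic acid. C2 is its carboxyl carbon, bonded to a methyl group, to the carbonyl oxygen and to O8, the oxygen of the hydroxy group.

Which bonds change? The new bond C6-C2 forms, the new bond C4-O8 forms, C2-O8 breaks, and C4-C6 drops to a single bond. At the saddle point the reacting atoms C2, O8, C4 and C6 form a ring of four atoms.

What is new in the product? It is a ketone with two hydroxy groups on neighbouring carbons. C2 is the ketone carbon, C6 is a methylene link between C2 and C4, and C4 bears O8 as the new hydroxy group.

The geometries come from B3LYP-D3(BJ)/def2-SVP; the barriers, electronic energies in the gas phase, count from the separated molecules. At B3LYP-D3(BJ)/def2-SVP this step's barrier is 50.3 kcal/mol, at ωB97M-V/def2-TZVP 56.1 kcal/mol: a move by +5.8 kcal/mol. Among the 179 steps of its class computed alike the median move is +5.3 kcal/mol; between +2.7 kcal/mol and +9.2 kcal/mol lie eight of ten: this step lies inside that span. What carries over to a next step computed alike is the barrier at B3LYP-D3(BJ)/def2-SVP plus the class's median, with an allowance of 3.9 kcal/mol, as an estimate of the barrier at ωB97M-V/def2-TZVP: eight of ten or more of the counted steps lay inside. This step itself: 50.3 kcal/mol at B3LYP-D3(BJ)/def2-SVP against 56.1 kcal/mol at ωB97M-V/def2-TZVP, 5.8 kcal/mol apart; with the median added 55.6 kcal/mol, 0.5 kcal/mol apart: within the allowance. This step is itself among the 179 steps counted.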